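What does the exchange of a benzyl group for a fluorine atom do to the barrier of this cycloaddition and to its transition state?

The two reactions are drawn as `[CH:5]#[N+:9][CH2-:3].FC[C:6]#[CH:7]>>FC[C:6]1=[CH:7][CH2:3][N:9]=[CH:5]1` for the fluoro member and `[CH:5]#[N+:9][CH2-:3].c1ccc(CC[C:6]#[CH:7])cc1>>c1ccc(CC[C:6]2=[CH:7][CH2:3][N:9]=[CH:5]2)cc1` for the benzyl member. The nitrile ylide is the same in both, `[CH:5]#[N+:9][CH2-:3]`: N9 stands between C5, which bears one hydrogen, and the methylene end C3. The alkyne is terminal. C7 bears a hydrogen, and C6 bears a methylene carbon. In the fluoro member that methylene carbon carries a fluorine atom, and in the benzyl member it carries a benzyl group. The change therefore sits next to C6, on a carbon that forms no new bond. Two bonds form, C5-C6 and C3-C7, and the triple bonds between C6 and C7 and between C5 and N9 are drawn as double bonds in the product. The fluoro product `FCC1=CCN=C1` has a five-membered ring.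

From the structures one would expect the ylide to act as a strongly nucleophilic partner. Its barrier should depend on how well its filled orbital pairs with the empty orbital of the alkyne. The fluorine should pull electron density out of the triple bond and lower that empty orbital. The forecaster reasoned that the phenyl ring would be too remote to conjugate with the triple bond, and that the chain would act as a slightly donating alkyl group. The forecaster judged the effect to be real but not large because the pull would run through a saturated carbon. The forecaster concluded that the fluoro member would have the lower barrier, and it guessed a size for the gap.

Unless something else is named, an energy here is an electronic energy at ωB97M-V/def2-TZVP on geometries from B3LYP-D3(BJ)/def2-SVP in the gas phase, and a barrier is counted from the separated molecules. On the ordering of the two members, the blind forecast that the fluoro member would have the lower barrier holds: the barrier in electronic energy above the separated molecules at ωB97M-V/def2-TZVP//B3LYP-D3(BJ)/def2-SVP in the gas phase for the fluoro member, 5.3 kcal/mol, is lower than that for the benzyl member, 8.0 kcal/mol. The blind forecast of 1.5 kcal/mol for the gap by which the fluoro member would lie below the other, both barriers taken in electronic energy above the separated molecules at ωB97M-V/def2-TZVP//B3LYP-D3(BJ)/def2-SVP in the gas phase, came out 1.2 kcal/mol too small, which counts as a hit. In the calculation, the barrier in electronic energy above the separated molecules at ωB97M-V/def2-TZVP//B3LYP-D3(BJ)/def2-SVP in the gas phase of the fluoro member lies 2.7 kcal/mol below that of the benzyl member.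

Now the transition states, where bond orders are Wiberg bond orders in the IAO basis, at B3LYP-D3(BJ)/def2-SVP. The transition state is early in both members. How far has C5-C6, the bond at the carbon beside the changed group, come, and how far has C3-C7 come? The two members are about the same in the mean share of their change in bond order that the two forming bonds have made, the share of its change in bond order that C5-C6 has made and the share of its change in bond order that C3-C7 has made, all at the transition state. At the transition state of the benzyl member, C3-C7 and C5-C6 are about equally far along.

How evenly do the two bonds change in each member? The synchronicity at the transition state of the benzyl member, 0.96, is larger than that at the transition state of the fluoro member, 0.89.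

Where does the step end? On the product side, the reaction energy in electronic energy between the separate, relaxed molecules of the two sides at ωB97M-V/def2-TZVP//B3LYP-D3(BJ)/def2-SVP in the gas phase for the benzyl member, -95.5 kcal/mol, is higher than that for the fluoro member, -97.0 kcal/mol.

And the barriers at the level of the geometries? The barrier in electronic energy above the separated molecules at B3LYP-D3(BJ)/def2-SVP in the gas phase for the fluoro member, 3.2 kcal/mol, is lower than that for the benzyl member, 5.4 kcal/mol.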